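Let us put the two reactants side by side on the board: `C[NH:5][CH2:4][CH:3]=O` for the hydrogen member and `C[C:3](=O)[CH2:4][NH:5]C` for the methyl member. In both, the carbonyl carbon C3 is bonded to the methylene carbon C4, C4 is bonded to N5, and N5 bears H5 and a methyl group. The whole change for the hydrogen member is `C[NH:5][CH2:4][CH:3]=O>>C[N:5]=[CH2:4].O=[CH2:3]`. Between reactant and products, C3-H5 forms, N5-H5 breaks and C4-C3 breaks, while C4-N5 rises to a double bond. The four reacting atoms H5, N5, C4 and C3 form a ring of four atoms at the transition state.

What do we vary? Only the group on C3: a hydrogen in one member, a methyl group in the other. C3 is itself a reacting atom: it takes up H5 and gives up its bond to C4. The imine product `C=NC` is common to both members, and the carbonyl fragment is `C=O` or `CC=O`.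

Before we look at any number, we recall what a forecaster working from the structures alone expected. The forecaster pictured C3 as taking up H5 much as a carbonyl carbon would take up a hydride. It reasoned that a methyl group on C3 would push electron density into the carbonyl group and should leave that carbon less willing to accept the incoming hydrogen. The forecaster thought that a methyl group on a ring atom of so tight a transition state would add a further penalty. It expected the stabilisation of the reactant ketone by the methyl group to be carried into the transition state and to cancel only in part. The forecaster concluded that the hydrogen member would have the lower barrier.

A word on conventions as we turn to energies: unless something else is named, an energy here is an electronic energy at B3LYP-D3/TZVP in the gas phase, and a barrier is counted from the reactant as the data set optimised it on its own. The energies are the RGD1 data set's own, at B3LYP-D3/TZVP; the set assigned each saddle point to its reaction with a trained classifier and reports no path followed from any of them at a DFT level; bond orders and charges are ours, at B3LYP-D3(BJ)/def2-SVP on the data set's geometries. On which member comes out below the other, the blind forecast that the hydrogen member would have the lower barrier holds: the barrier in electronic energy at B3LYP-D3/TZVP in the gas phase (above the reactant as the data set optimised it on its own) for the methyl member, 85.8 kcal/mol, is higher than that for the hydrogen member, 80.9 kcal/mol. For the size of the difference, the blind forecast of 3.0 kcal/mol for the gap by which the hydrogen member would lie below the other, both barriers taken in electronic energy at B3LYP-D3/TZVP in the gas phase (above the reactant as the data set optimised it on its own), came out 1.9 kcal/mol too small, which counts as a hit. Stated from one member to the other, the barrier in electronic energy at B3LYP-D3/TZVP in the gas phase (above the reactant as the data set optimised it on its own) of the methyl member lies 4.9 kcal/mol above that of the hydrogen member.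

Now the two saddle points, and for these we need a measure: bond orders are Wiberg bond orders in the IAO basis, at B3LYP-D3(BJ)/def2-SVP on the data set's geometries. The varied group stands on C3. The bonds to ask about are those at C3, namely C3-H5 and C4-C3. In the computed bond orders, at the transition state of the hydrogen member, C4-C3 is less advanced than C3-H5, and at the transition state of the methyl member, C4-C3 is less advanced than C3-H5. Next we set the bond N5-H5 against C4-C3: N5-H5 is further along than C4-C3 at the transition state of the hydrogen member, and at the transition state of the methyl member, N5-H5 is further along than C4-C3. Setting the members against each other bond by bond, the two members are about the same in the mean share of their change in bond order that the three forming and breaking bonds have made, the share of its change in bond order that C3-H5 has made, the share of its change in bond order that N5-H5 has made, the share of its change in bond order that C4-C3 has made and the synchronicity, all at the transition state. As for the position of the saddle point, the transition state is central in both members. What remains is the product side, where the reaction energy in electronic energy at B3LYP-D3/TZVP in the gas phase (between the molecules of the two sides, each as the data set optimised it on its own) for the hydrogen member, 24.4 kcal/mol, is higher than that for the methyl member, 22.7 kcal/mol.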